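Start with the bonds, everyone. In `COC(=O)[C:1]#[N+:4][S-:5].C[C:7]#[C:8]C>>COC(=O)[c:1]1[n:4][s:5][c:8](C)[c:7]1C`, two bonds form: C1-C7 and S5-C8. C1-N4 and C7-C8 are drawn as triple bonds in the two starting molecules, and in the product both are ring bonds. What else can you read off the drawing? C1 carries the ester group, N4 bears the positive formal charge and S5 the negative one, while C7 and C8 each carry a methyl group. The product is a five-membered ring.

So how high is the barrier? And which number do you mean when you say "the barrier": does it stay put when the kind of energy changes, and when the method changes?

Let us fix the convention: the level is ωB97M-V/def2-TZVP//B3LYP-D3(BJ)/def2-SVP in the gas phase and the energies are given in electronic energy, unless something else is named; a barrier is counted from the separated molecules. For this saddle point, the calculation gives a barrier in electronic energy above the separated molecules at ωB97M-V/def2-TZVP//B3LYP-D3(BJ)/def2-SVP in the gas phase that comes to 13.3 kcal/mol.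

Now walk along the kinds of energy, one at a time. Take in the zero-point vibrations, and you arrive at a barrier in electronic energy with zero-point energy above the separated molecules at ωB97M-V/def2-TZVP//B3LYP-D3(BJ)/def2-SVP in the gas phase that comes to 14.3 kcal/mol. One stop along, you find a barrier in enthalpy above the separated molecules at ωB97M-V/def2-TZVP//B3LYP-D3(BJ)/def2-SVP in the gas phase that comes to 13.8 kcal/mol. What comes after that? The computed saddle point stands at a barrier in free energy (harmonic, 1 atm) above the separated molecules at ωB97M-V/def2-TZVP//B3LYP-D3(BJ)/def2-SVP in the gas phase that comes to 25.8 kcal/mol.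

What about the soft vibrations? The treatment of low modes after Grimme places each vibration's entropy between that of a harmonic oscillator and that of a free rotor, and the softer the vibration, the closer to the rotor, while zero-point energy and enthalpy stay harmonic. With that treatment, you get a barrier in free energy (low modes after Grimme, 1 atm) above the separated molecules at ωB97M-V/def2-TZVP//B3LYP-D3(BJ)/def2-SVP in the gas phase that comes to 26.1 kcal/mol.

And the standard state? Change it, and the harmonic treatment yields a barrier in free energy (harmonic, 1 M) above the separated molecules at ωB97M-V/def2-TZVP//B3LYP-D3(BJ)/def2-SVP in the gas phase that comes to 23.9 kcal/mol. The Grimme treatment, for its part, yields a barrier in free energy (low modes after Grimme, 1 M) above the separated molecules at ωB97M-V/def2-TZVP//B3LYP-D3(BJ)/def2-SVP in the gas phase that comes to 24.2 kcal/mol.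

Now go back to electronic energy and change the method. Here are the five methods side by side: keeping the structures of the saddle point and of the minima on both sides as B3LYP-D3(BJ)/def2-SVP gave them, the barrier in electronic energy above the separated molecules in the gas phase is 9.3 kcal/mol at B3LYP-D3(BJ)/def2-SVP, 9.3 kcal/mol at PBE0-D3(BJ)/def2-SVP, 11.4 kcal/mol at PBE0-D3(BJ)/def2-TZVP, 13.2 kcal/mol at ωB97X-D/def2-SVP and 13.3 kcal/mol at ωB97M-V/def2-TZVP. How does each compare with the method that made the geometries? Take the functional with the small basis set: in electronic energy in the gas phase, the change from B3LYP-D3(BJ)/def2-SVP to PBE0-D3(BJ)/def2-SVP//B3LYP-D3(BJ)/def2-SVP moves the barrier, counted from the separated molecules, by 0.0 kcal/mol, which counts as about the same. Give that functional the triple-zeta basis set, and in electronic energy in the gas phase, the change from B3LYP-D3(BJ)/def2-SVP to PBE0-D3(BJ)/def2-TZVP//B3LYP-D3(BJ)/def2-SVP raises the barrier, counted from the separated molecules, by 2.1 kcal/mol. One method remains: in electronic energy in the gas phase, the change from B3LYP-D3(BJ)/def2-SVP to ωB97X-D/def2-SVP//B3LYP-D3(BJ)/def2-SVP raises the barrier, counted from the separated molecules, by 3.9 kcal/mol.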